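How high is the barrier of this step, and how far does it depend on the method of calculation?

Let us take it slowly and begin with what the drawing gives you. The reactant `CC[n:9]1[n:3][c:8](C)[o:4][c:6]1=O` is a five-membered ring built from N9, N3, C8, O4 and C6. An ethyl group sits on N9, and a methyl group sits on C8. C6 carries a carbonyl oxygen outside the ring, so this carbon is bonded to three heteroatoms: N9, O4 and that oxygen. C8 has N3, O4 and the methyl carbon as its neighbours. N3 and O4 carry no substituent; each is bonded to its two ring neighbours alone. The reaction as drawn is `CC[n:9]1[n:3][c:8](C)[o:4][c:6]1=O>>CC[N-:9][N+:3]#[C:8]C.O=[C:6]=[O:4]`.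

As drawn, from left to right, this step is a loss of carbon dioxide from a 1,3,4-oxadiazol-2(3H)-one to a nitrile imine.

Now walk round the ring with the labels in hand. N9 is joined to N3, N3 to C8, C8 to O4, O4 to C6, and C6 back to N9. All five ring atoms carry a label in the reaction, and the carbonyl oxygen and both alkyl groups stay as they are. Two bonds break: C8-O4 and N9-C6. These two bonds share no atom, so the ring is cut into two fragments. One fragment holds C6 and O4 with the carbonyl oxygen, and there C6-O4 rises to a double bond, which gives carbon dioxide. The other fragment is an open chain in which C8-N3, a double bond in the ring, is a triple bond, N3 bears a formal positive charge, and N9 bears a formal negative charge beside its ethyl group.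

The geometries come from B3LYP-D3(BJ)/def2-SVP; the barriers, electronic energies in the gas phase, count from the reactant at its lowest located minimum. 54.9 kcal/mol at B3LYP-D3(BJ)/def2-SVP, 59.9 kcal/mol at ωB97M-V/def2-TZVP: this step's barrier moves by +5.0 kcal/mol between the two. The 83 steps of its class computed alike show +5.6 kcal/mol in the median for that change, eight of ten between +5.0 kcal/mol and +6.7 kcal/mol: this step lies at the lower edge of that span. The barrier at B3LYP-D3(BJ)/def2-SVP with the class's median added came within 1.1 kcal/mol of the barrier at ωB97M-V/def2-TZVP in eight of ten or more of these steps: allow for as much on a next step of the class. This step's own sum, 60.5 kcal/mol, misses its barrier at ωB97M-V/def2-TZVP by 0.6 kcal/mol: within the allowance; with nothing added the two barriers lie 5.0 kcal/mol apart; this step is itself among the 83 steps counted.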